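The question is what changes between the two sides of the step `C=C/[CH:2]=[N+:5](\C)[CH2-:4].CO[CH:1]=[CH2:3]>>C=C[C@H:2]1[N:5](C)[CH2:4][CH2:3][C@H:1]1OC`, and where this step stands within its class.

On the first reactant, a vinyl group and one hydrogen sit on C2, which is drawn double-bonded to N5. N5 carries a methyl group and a formal positive charge, and its other carbon neighbour, C4, is a methylene end with a formal negative charge. On the second reactant, a methoxy group and one hydrogen sit on C1, which is drawn double-bonded to C3, a methylene end.

The step drawn here, read from left to right, is a 1,3-dipolar cycloaddition of an azomethine ylide to an alkene.

Two bonds form: C2-C1 joins the vinyl-bearing carbon of the ylide to the methoxy-bearing carbon of the alkene, and C4-C3 joins the two methylene ends. C2-N5 drops to a single bond, and C1-C3 drops to a single bond. The product is a neutral molecule built on a saturated five-membered ring of N5, C2, C1, C3 and C4, with the methyl group still on N5. In this ring, C2 and C1 are neighbours, each drawn as a stereocentre, one bearing the vinyl group and the other the methoxy group.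

The geometries come from B3LYP-D3(BJ)/def2-SVP and stay the same at both levels; reaction energies are differences between the separate, relaxed molecules of the two sides; the comparison is of electronic energies in the gas phase. From M06-2X/def2-TZVP to ωB97M-V/def2-TZVP this step's reaction energy goes from -58.7 kcal/mol to -64.8 kcal/mol; the shift is -6.1 kcal/mol. For this class (449 counted steps), the shift has its median at -4.5 kcal/mol; -5.3 kcal/mol to -3.6 kcal/mol holds eight of ten; among those counted, this step lies under that span. As to a further step of the class, take 4.5 kcal/mol off the value at M06-2X/def2-TZVP, and the result estimates that step's reaction energy at ωB97M-V/def2-TZVP, with a margin of 0.9 kcal/mol, that span's farthest reach from its median; such a margin covers the move from one level to the other and says nothing of the error left at the second. Applied to this step, the rule turns -58.7 kcal/mol into -63.2 kcal/mol (less 4.5 kcal/mol); the value computed at ωB97M-V/def2-TZVP is -64.8 kcal/mol, a gap of 1.6 kcal/mol, outside the margin.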